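Which bonds have to be made and broken among the labelled atoms is read from the reaction as drawn: `O=C(C(F)(F)F)[C:2](COC/[CH:9]=[CH:5]/[CH:1]=[CH2:4])=[CH2:7]>>O=C(C(F)(F)F)[C@@:2]12COC[C@H:9]1[CH:5]=[CH:1][CH2:4][CH2:7]2`. The step drawn here, read from left to right, is an intramolecular Diels-Alder reaction.

The new bonds are C4-C7 and C9-C2. No link between two atoms is lost outright on the product side. Instead, C4-C1, C5-C9 and C7-C2 each drop to a single bond, and C1-C5 rises to a double bond.

The reactant is a single open-chain molecule built around an ether oxygen. On one side of that oxygen, a methylene group leads to C9, one end of the conjugated diene C9, C5, C1, C4, whose other end, C4, is a methylene end. On the other side, a second methylene group leads to C2. This carbon has a double bond to the methylene end C7 and also carries a trifluoroacetyl group, a ketone whose carbonyl carbon bears a trifluoromethyl group.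

The product is a single bicyclic molecule. Its six-membered carbocycle runs through C2, C9, C5, C1, C4 and C7. Its five-membered ring contains the oxygen, the two methylene groups beside it, C2 and C9, and shares the C9-C2 bond with the carbocycle. C4 and C7 are both methylene groups in this ring. C9 carries one hydrogen and the methylene group that leads to oxygen. C2 carries no hydrogen: its four neighbours are the carbonyl carbon, the other methylene group, C7 and C9. Both C2 and C9 are stereocentres as drawn.

Reaction energies are differences between the reactant and the product, each at its lowest located minimum; electronic energies in the gas phase are used throughout; the geometries come from B3LYP-D3(BJ)/def2-SVP and stay the same at both levels. The reaction energy of this step is -19.4 kcal/mol at B3LYP/def2-SVP, -27.2 kcal/mol at B3LYP-D3(BJ)/def2-SVP: the reaction energy shifts by -7.8 kcal/mol. Over 360 counted steps of this class, the median shift is -5.7 kcal/mol, with eight of ten between -7.7 kcal/mol and -2.5 kcal/mol; this step is among those counted and lies under that span. On a further step of the class, the estimate of the reaction energy at B3LYP-D3(BJ)/def2-SVP is the value at B3LYP/def2-SVP less 5.7 kcal/mol, give or take 3.2 kcal/mol, as far as that span reaches from the median; that margin is on the change of level alone. Applied to this step, the rule turns -19.4 kcal/mol into -25.1 kcal/mol (less 5.7 kcal/mol), against -27.2 kcal/mol at B3LYP-D3(BJ)/def2-SVP; 2.1 kcal/mol apart, inside the margin; since the margin is the span's longer side, a step beyond the end nearer the median can still lie inside it.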